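I look at the drawing before anything else. `C1COC([c:8]2[c:6]([O:11][CH2:12][CH:7]=[CH2:4])[cH:1][cH:3][cH:10][cH:5]2)O1>>C1COC([C@:8]2([CH2:4][CH:7]=[CH2:12])[C:6](=[O:11])[CH:1]=[CH:3][CH:10]=[CH:5]2)O1`

On the left I see a benzene ring. C8 carries a five-membered ring with two oxygens, attached through the carbon between those oxygens. C6, the neighbouring ring atom, carries O11. O11 holds the allyl chain: C12 is the methylene end on oxygen, C7 the middle carbon, C4 the terminal carbon of the double bond. On the right, C8 bears both the five-membered ring and the chain, now attached through C4. C6 is a carbonyl carbon, and the six-membered carbon ring holds two double bonds.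

As drawn, from left to right, this step is a Claisen-type [3,3]-sigmatropic rearrangement of an allyl vinyl or allyl aryl ether, sulfide or amine.

I write down the changes. C8-C4 forms. O11-C12 breaks. C6-O11 rises to a double bond. C12-C7 rises to a double bond. C7-C4 drops to a single bond.

Now the saddle point. It and the minima on both sides were optimised at B3LYP-D3(BJ)/def2-SVP in the gas phase. It has the chair shape. Every other level I use is a single point on those structures.

I have three questions. What does each other level do to the barrier? How high is the barrier at each one? What is the reaction energy at each?

Unless the sentence names something else, read every energy as electronic energy at B3LYP-D3(BJ)/def2-SVP in the gas phase and every barrier as measured from the reactant at its lowest located minimum.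

I go one functional after another, and within each, one basis set after another. Two basis sets come up for the functional of the geometry. From B3LYP-D3(BJ)/def2-SVP to B3LYP-D3(BJ)/6-31G(d)//B3LYP-D3(BJ)/def2-SVP the barrier, counted from the reactant at its lowest located minimum, falls by 1.1 kcal/mol; both barriers are in electronic energy in the gas phase. From B3LYP-D3(BJ)/def2-SVP to B3LYP-D3(BJ)/def2-TZVP//B3LYP-D3(BJ)/def2-SVP the barrier, counted from the reactant at its lowest located minimum, falls by 1.6 kcal/mol; both barriers are in electronic energy in the gas phase.

Now the next functional, again with two basis sets. From B3LYP-D3(BJ)/def2-SVP to M06-2X/6-311+G(d,p)//B3LYP-D3(BJ)/def2-SVP the barrier, counted from the reactant at its lowest located minimum, rises by 5.3 kcal/mol; both barriers are in electronic energy in the gas phase. From B3LYP-D3(BJ)/def2-SVP to M06-2X/6-31G(d)//B3LYP-D3(BJ)/def2-SVP the barrier, counted from the reactant at its lowest located minimum, rises by 7.2 kcal/mol; both barriers are in electronic energy in the gas phase.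

The last functional comes with one basis set. From B3LYP-D3(BJ)/def2-SVP to ωB97M-V/def2-TZVP//B3LYP-D3(BJ)/def2-SVP the barrier, counted from the reactant at its lowest located minimum, rises by 5.6 kcal/mol; both barriers are in electronic energy in the gas phase.

I turn from the shifts to the barriers themselves, in that order, with the geometry's own level at the head. Keeping the structures of the saddle point and of the minima on both sides as B3LYP-D3(BJ)/def2-SVP gave them, the barrier in electronic energy above the reactant at its lowest located minimum in the gas phase is 31.4 kcal/mol at B3LYP-D3(BJ)/def2-SVP, 30.3 kcal/mol at B3LYP-D3(BJ)/6-31G(d), 29.8 kcal/mol at B3LYP-D3(BJ)/def2-TZVP, 36.7 kcal/mol at M06-2X/6-311+G(d,p), 38.6 kcal/mol at M06-2X/6-31G(d) and 37.0 kcal/mol at ωB97M-V/def2-TZVP.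

Now the reaction energies, in the same order. The step carries an 8.9 kcal/mol reaction energy at B3LYP-D3(BJ)/def2-SVP in the gas phase, in electronic energy, between the reactant and the product, each at its lowest located minimum. Next come an 8.4 kcal/mol reaction energy at B3LYP-D3(BJ)/6-31G(d)//B3LYP-D3(BJ)/def2-SVP in the gas phase, in electronic energy, between the reactant and the product, each at its lowest located minimum and an 8.0 kcal/mol reaction energy at B3LYP-D3(BJ)/def2-TZVP//B3LYP-D3(BJ)/def2-SVP in the gas phase, in electronic energy, between the reactant and the product, each at its lowest located minimum. I then write down a 7.5 kcal/mol reaction energy at M06-2X/6-311+G(d,p)//B3LYP-D3(BJ)/def2-SVP in the gas phase, in electronic energy, between the reactant and the product, each at its lowest located minimum and a 9.6 kcal/mol reaction energy at M06-2X/6-31G(d)//B3LYP-D3(BJ)/def2-SVP in the gas phase, in electronic energy, between the reactant and the product, each at its lowest located minimum. The list closes with a 6.4 kcal/mol reaction energy at ωB97M-V/def2-TZVP//B3LYP-D3(BJ)/def2-SVP in the gas phase, in electronic energy, between the reactant and the product, each at its lowest located minimum.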